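Look at `C1C[N+:1]([O-:3])=[CH:2]C1.FC(F)[C:7]#[CH:8]>>FC(F)[C:7]1=[CH:8][C@@H:2]2CCC[N:1]2[O:3]1`: the bonds to be made are C2-C8 and O3-C7, and none has to be broken outright. That is the difluoromethyl member, and the other three members of the series are drawn the same way at the reacting atoms. The nitrone `[O-:3][N+:1]1=[CH:2]CCC1` brings C2, N1 and O3, with a double bond between N1 and C2, a formal plus on N1 and a formal minus on O3. The alkyne `[CH:8]#[C:7]C(F)F` brings C7 and C8, joined by a triple bond.

Reading the drawing, O3 goes onto C7 and C2 goes onto C8. In the same step C2-N1 drops to a single bond and C8-C7 drops to a double bond. The product `FC(F)[C:7]1=[CH:8][C@@H:2]2CCC[N:1]2[O:3]1` carries no formal charges, and C2 is now a stereocentre with one hydrogen on it. The product has two five-membered rings sharing C2 and N1: the old ring of the nitrone and the new one. At the transition state, the reacting atoms C2, N1, O3, C7 and C8 form a ring of five atoms, in all four members.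

The alkyne has two different ends. As drawn, O3 joins the end that bears the group and C2 joins the end that bears hydrogen. All four members are drawn with that orientation, and the opposite one lies outside these calculations.

One thing changes from member to member: the group on C7. The nitrone is the same throughout, and C8 keeps its hydrogen throughout. The varied group therefore sits directly on the carbon that takes up O3, one atom along from the carbon that takes up C2. Nothing in the group itself is made or broken in the drawing.

The difluoromethyl group puts one carbon on C7, and that carbon carries two fluorines and a hydrogen. In `[CH:8]#[C:7]c1ncco1` the oxazol-2-yl group puts a five-membered ring on C7, bound through the ring carbon that stands between the ring oxygen and the ring nitrogen. In `[CH:8]#[C:7]CC(=O)OC` and `[CH:8]#[C:7]CC#N` a methylene stands on C7 and carries the rest: the ester group in the (methoxycarbonyl)methyl member, the cyano group in the cyanomethyl member.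

Counting out from C7 gives a simple sorting. The fluorines of the difluoromethyl member and the ring oxygen and nitrogen of the oxazol-2-yl member stand two bonds away. The ester oxygens and the cyano nitrogen stand three bonds away, with the methylene in between. That makes two pairs as drawn, with the same ring size at the transition state and the same carbon taking up O3.

So what do I want to know before putting any of these in a flask? How high is the climb for each member? How much energy does each reaction give back? How far have the new bonds come at the top of the climb, and how evenly?

Unless the sentence names something else, read every energy as electronic energy at ωB97M-V/def2-TZVP on geometries from B3LYP-D3(BJ)/def2-SVP in the gas phase and every barrier as measured from the separated molecules. For the pair with fluorine or ring atoms two bonds out from C7, the barrier in electronic energy above the separated molecules at ωB97M-V/def2-TZVP//B3LYP-D3(BJ)/def2-SVP in the gas phase for the difluoromethyl member, 8.0 kcal/mol, is lower than that for the oxazol-2-yl member, 11.8 kcal/mol. For the pair with the methylene on C7, the barrier in electronic energy above the separated molecules at ωB97M-V/def2-TZVP//B3LYP-D3(BJ)/def2-SVP in the gas phase for the (methoxycarbonyl)methyl member, 9.4 kcal/mol, and that for the cyanomethyl member, 8.7 kcal/mol, are about the same. Over all four members the calculation puts a range of 3.8 kcal/mol between the lowest and the highest value of the barrier in electronic energy above the separated molecules at ωB97M-V/def2-TZVP//B3LYP-D3(BJ)/def2-SVP in the gas phase in the series.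

What else changes from member to member, next to the barrier? Start with the reaction energy. In rising order of the reaction energy in electronic energy between the separate, relaxed molecules of the two sides at ωB97M-V/def2-TZVP//B3LYP-D3(BJ)/def2-SVP in the gas phase: the cyanomethyl member, -54.5 kcal/mol, and the difluoromethyl member, -54.0 kcal/mol, and the (methoxycarbonyl)methyl member, -53.6 kcal/mol, about the same; the oxazol-2-yl member, -52.4 kcal/mol.

Now the bonds themselves. By bond order is meant the Wiberg bond order in the IAO basis, at B3LYP-D3(BJ)/def2-SVP. How far along the path does the top of the climb come? The transition state is early in all four members. How much of the carbon-oxygen bond is there at that point? In rising order of the share of its change in bond order that O3-C7 has made at the transition state: the oxazol-2-yl member, 22%; the (methoxycarbonyl)methyl member, 28%, and the difluoromethyl member, 28%, and the cyanomethyl member, 30%, about the same. And how evenly do the two new bonds grow? In rising order of the synchronicity at the transition state: the oxazol-2-yl member, 0.70; the (methoxycarbonyl)methyl member, 0.88, and the difluoromethyl member, 0.91, and the cyanomethyl member, 0.93, about the same.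

The oxazol-2-yl member gets a look of its own. Which of its two new bonds has come further? C2-C8 is further along than O3-C7 at the transition state of the oxazol-2-yl member, and C2-C8 has covered 40% of the way to its product bond order at the transition state of the oxazol-2-yl member. Taking its two new bonds as a pair, on average the two forming bonds stand at 31% of their change in bond order. For the cyanomethyl member, on average the two forming bonds stand at 32% of their change in bond order at the transition state of the cyanomethyl member.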